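Two bonds have to be made in `Fc1ccc([C:1]#[N+:6][CH2-:9])cc1.C[N:2]=[CH2:5]>>C[N:2]1[CH2:9][N:6]=[C:1](c2ccc(F)cc2)[CH2:5]1`: C1-C5 and C9-N2. The step drawn here, read from left to right, is a 1,3-dipolar cycloaddition of a nitrile ylide to an imine.

What are the two molecules? The nitrile ylide carries a para-fluorophenyl group on C1. C1 is triply bonded to N6, which bears a formal positive charge, and N6 is joined to C9, a methylene carbon with a formal negative charge. The imine has a methyl group on N2 and a double bond from N2 to C5, a methylene carbon.

Which end meets which? The aryl-bearing carbon C1 takes the imine's carbon C5, and the ylide's methylene carbon C9 takes the imine's nitrogen N2.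

Does any bond break outright? As drawn, none does. The C5-N2 double bond drops to a single bond, and the triple bond between C1 and N6 becomes a double bond.

What is new in the product? A five-membered ring of N2, C9, N6, C1 and C5 has closed, and it carries no formal charges. C1 now bears C5 beside its aryl group, and N2 is an amine nitrogen bonded to C5, C9 and its methyl group.

Counted from the separated molecules: electronic energies, gas phase, geometries from B3LYP-D3(BJ)/def2-SVP throughout. Between B3LYP-D3(BJ)/def2-SVP and ωB97M-V/def2-TZVP this step's barrier moves by +2.6 kcal/mol: from 2.5 kcal/mol to 5.1 kcal/mol. Over 30 steps of the class, computed alike, that change has a median of +2.3 kcal/mol; its middle eight tenths run from +1.9 kcal/mol to +2.9 kcal/mol: this step lies inside that span. For a next step of this class computed alike: add the class's median to the barrier at B3LYP-D3(BJ)/def2-SVP and allow for 0.6 kcal/mol: in eight of ten or more of these steps the sum lay that near the barrier at ωB97M-V/def2-TZVP. Taken as it is, this step's barrier at B3LYP-D3(BJ)/def2-SVP misses the one at ωB97M-V/def2-TZVP by 2.6 kcal/mol; with the median added the sum reads 4.8 kcal/mol and misses by 0.3 kcal/mol: within the allowance. This step belongs to the 30 steps counted.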